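How high is the barrier for `[F:2][C:9][F:6].CC(C)(C(=O)C(F)(F)F)[C:1]#[CH:7]>>CC(C)(C(=O)C(F)(F)F)[C:1]1=[CH:7][C@@:9]1([F:2])[F:6]`, and what does its transition state look like?

The forecaster thought that the two fluorines would feed lone-pair density into the vacant orbital of the carbene, and that this would leave it a selective and reluctant partner. The step drawn here, read from left to right, is an addition of a singlet carbene to an alkyne (a cyclopropene forms). Partner A is `[F:2][C:9][F:6]`, which bears F2, F6 and C9, and partner B is `[CH:7]#[C:1]C(C)(C)C(=O)C(F)(F)F`, which bears C1 and C7.

Let us read the drawing slowly. In partner B, C7 is the terminal carbon and carries the hydrogen. C1 is bonded to a quaternary carbon that bears two methyl groups and a trifluoromethyl ketone. Partner A brings C9 with its two fluorines. Two bonds form, C9-C7 and C9-C1, and both end on C9. The product holds a three-membered ring.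

Now we can follow the rest of that line of thought. The forecaster reasoned that an alkyne would be a weaker nucleophile than an alkene toward such a carbene. It reasoned that the quaternary carbon with its trifluoromethyl ketone would pull electron density out of the triple bond through induction. The pi system should then offer the carbene less to bite on. The forecaster concluded that these effects should push the barrier upward from that of carbene additions to simple alkenes.

For the approach, the forecaster expected the empty orbital of the carbene to reach C7 first, because the terminal carbon should be the less hindered and the richer in electrons. The forecaster expected C1 to trail beside its quaternary substituent. C9-C7 should therefore be the shorter distance at the transition state, and C9-C1 should be the longer one. Both distances should still exceed the final ring bonds, and the triple bond should be stretched only slightly. The forecaster inferred that the transition state should be early.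

Now to the calculation, beginning with the two distances at the saddle point. For the bond to the terminal carbon, the optimised structure has C9-C7 measuring 2.52 Å at the transition state. The forecast of 2.10 Å for C9-C7 is 0.42 Å shorter than the calculated value. Turning to the internal carbon, the same structure shows C9-C1 measuring 1.93 Å. The forecast of 2.40 Å for C9-C1 is 0.47 Å longer than the calculated value. Once the ring has closed, the geometry has C9-C7 measuring 1.45 Å at the product end of the path and C9-C1 measuring 1.45 Å.

Next comes the bonding, and first a word on terms: by bond order is meant the Wiberg bond order in the IAO basis, by charge the IAO charge, at B3LYP-D3(BJ)/def2-SVP. The saddle point has C9-C7 with a bond order of 0.36 at the transition state and C9-C1 with a bond order of 0.42. The carbon-carbon bond of the alkyne appears as C7-C1 with a bond order of 2.47. On the carbene, the same point has F2-C9 with a bond order of 1.05 and C9-F6 with a bond order of 1.07. The two forming bonds come with a synchronicity of 0.90 at the transition state. C9-C7 has made 34% of its change in bond order at the transition state, and C9-C1 has made 41% of its change in bond order. On average the two forming bonds stand at 37% of their change in bond order. The blind forecast that the transition state would be early holds: this is an early transition state.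

Which way does electron density move between the partners? The frontier orbitals come first: the gap from the HOMO of partner B to the LUMO of partner A at B3LYP-D3(BJ)/def2-SVP, 5.2 eV, is smaller than the gap from the HOMO of partner A to the LUMO of partner B at B3LYP-D3(BJ)/def2-SVP, 6.4 eV. At the saddle point, partner B has given up 0.09 e of charge at the transition state, and partner A has taken up 0.09 e of charge at the transition state.

Before we turn to energies, one convention: barriers are counted from the complex of the two partners; unless something else is named they are given in electronic energy, in the gas phase, at ωB97M-V/def2-TZVP//B3LYP-D3(BJ)/def2-SVP. What does reaching the saddle point cost each partner? The electronic distortion energy of partner A at B3LYP-D3(BJ)/def2-SVP in the gas phase, 0.5 kcal/mol, is smaller than that of partner B, 8.5 kcal/mol. Against that stands an electronic interaction energy of -3.9 kcal/mol between the two distorted partners at the transition state at B3LYP-D3(BJ)/def2-SVP in the gas phase. The path has a single stage. The step as a whole comes with a -47.0 kcal/mol reaction energy in electronic energy between the minima at the two ends of the path at ωB97M-V/def2-TZVP//B3LYP-D3(BJ)/def2-SVP in the gas phase.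

That leaves the height you asked about. With the saddle point and the minima on both sides kept as optimised at B3LYP-D3(BJ)/def2-SVP, the barrier in electronic energy above the complex of the two partners in the gas phase comes to 8.9 kcal/mol at B3LYP-D3(BJ)/def2-SVP, 12.8 kcal/mol at M06-2X/def2-TZVP, 12.1 kcal/mol at ωB97X-D/def2-SVP, 12.9 kcal/mol at ωB97X-D/def2-TZVP and 14.3 kcal/mol at ωB97M-V/def2-TZVP. The blind forecast of 11.0 kcal/mol for the barrier in electronic energy above the complex of the two partners at ωB97M-V/def2-TZVP//B3LYP-D3(BJ)/def2-SVP in the gas phase lies 3.3 kcal/mol under the calculated value.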